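Which bonds have to be made and broken in `CC(=O)N(C)[C:8]1=[CH:7][C@@H:9](C)[N:4]=[N:3][CH2:6]1>>CC(=O)N(C)[C:8](/[CH:7]=[CH:9]/C)=[CH2:6].[N:4]#[N:3]`, and how high is the barrier of this step?

The step drawn here, read from left to right, is a retro-Diels-Alder loss of dinitrogen from a 3,6-dihydropyridazine to a diene.

The bonds that break are C9-N4 and C6-N3: two ring bonds, one on each side of the N3-N4 unit. No pair of atoms that was apart in the reactant becomes bonded, and what is made is bond order between atoms already joined. C9-C7 rises to a double bond, C8-C6 rises to a double bond, and N3-N4, drawn double in the ring, rises to the triple bond of dinitrogen. C7-C8, the one double bond among the ring's carbons, drops to a single bond.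

Now the atoms. The reactant `CC(=O)N(C)[C:8]1=[CH:7][C@@H:9](C)[N:4]=[N:3][CH2:6]1` is a six-membered ring of four carbons and two nitrogens, running C8, C7, C9, N4, N3, C6 and back to C8. C6 is a methylene carbon with two hydrogens. C9 is a stereocentre with one hydrogen and a methyl group. C7 carries one hydrogen. C8 has no hydrogen; it carries an amide nitrogen that bears a methyl group and an acetyl group. That amide unit stands outside the bonds that change.

The products are dinitrogen, `N#N`, and the open chain `[CH2:6]=[C:8](/[CH:7]=[CH:9]/C)N(C)C(C)=O`. Its new double bonds are a terminal methylene at C6 and C7-C9, drawn trans, with C9 now an alkene carbon holding its methyl group and one hydrogen, and with the amide nitrogen on C8, the carbon joining the two double bonds.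

Barriers from the reactant at its lowest located minimum, in electronic energy, in the gas phase, on geometries optimised at B3LYP-D3(BJ)/def2-SVP.

8.7 kcal/mol at B3LYP/def2-SVP, 8.4 kcal/mol at B3LYP-D3(BJ)/def2-SVP: this step's barrier moves by -0.3 kcal/mol between the two.

Eight of ten of the 326 steps of its class computed alike show a move between -0.8 kcal/mol and +0.4 kcal/mol, with a median of -0.2 kcal/mol: this step lies inside that span.

A small median move, -0.2 kcal/mol: on a next step of this class computed alike allow for 0.6 kcal/mol around the barrier at B3LYP/def2-SVP with the median added: so near the sum came to the barrier at B3LYP-D3(BJ)/def2-SVP in eight of ten or more of these steps.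

For this step the sum is 8.5 kcal/mol and the barrier at B3LYP-D3(BJ)/def2-SVP 8.4 kcal/mol: 0.1 kcal/mol apart, within the allowance.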